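The drawing `[CH:4]#[N+:3][NH-:1].C[C:9](C=O)=[CH2:2]>>C[C@@:9]1(C=O)[NH:1][N:3]=[CH:4][CH2:2]1` places a methyl group and a formyl group on C9 of the alkene, whose other end, C2, is an unsubstituted methylene carbon. As drawn, from left to right, this step is a 1,3-dipolar cycloaddition of a nitrile imine to an alkene. The nitrile imine `[CH:4]#[N+:3][NH-:1]` is a chain of three heavy atoms: C4, bearing one hydrogen, is triply bonded to N3, which has a formal positive charge, and N3 is singly bonded to N1, which bears one hydrogen and a formal negative charge. The alkene `[CH2:2]=[C:9](C)C=O` is an unsaturated aldehyde with its double bond between C2 and C9. On the product side, `C[C@:9]1(C=O)[CH2:2][CH:4]=[N:3][NH:1]1` is a five-membered ring of C9, N1, N3, C4 and C2 with no formal charges. Two bonds are new: C4-C2 and N1-C9. No bond is lost outright. C2-C9 drops to a single bond, and C4-N3, triple on the left, is drawn double on the right. C9 is drawn with one configuration. Only the level of the energy changes: the geometries are those of B3LYP-D3(BJ)/def2-SVP; the comparison is of electronic energies in the gas phase; a reaction energy is the difference between the separate, relaxed molecules of the two sides. For this step the calculation gives a reaction energy of -59.3 kcal/mol at B3LYP-D3(BJ)/def2-SVP and of -53.2 kcal/mol at B3LYP-D3(BJ)/def2-TZVP, a shift of +6.1 kcal/mol. Within the class, over 323 counted steps, the same change of level shifts the reaction energy by +6.8 kcal/mol in the median, by +5.8 kcal/mol to +9.1 kcal/mol in eight of ten; this step, one of those counted, lies inside that span. For a further step in this class, add 6.8 kcal/mol to its reaction energy at B3LYP-D3(BJ)/def2-SVP to estimate the one at B3LYP-D3(BJ)/def2-TZVP, with a margin of 2.3 kcal/mol (how far the span above reaches from its median); what the margin covers is the shift's spread among the counted steps, not the error of either level. For this step the rule yields -59.3 kcal/mol plus 6.8 kcal/mol, that is -52.5 kcal/mol, where B3LYP-D3(BJ)/def2-TZVP gives -53.2 kcal/mol; 0.7 kcal/mol apart, inside the margin. B3LYP-D3(BJ)/def2-TZVP puts this step's reaction energy too high: on the same geometries ωB97M-V/def2-TZVP gives -65.4 kcal/mol.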